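The forecaster began with the two ends of the double bond in this drawing: `[CH:9]#[N+:4][O-:1].CS[C:8]1=[CH:7]C(=O)C=CC1=O>>CS[C@:8]12C(=O)C=CC(=O)[C@H:7]1[CH:9]=[N:4][O:1]2`.

The step drawn here, read from left to right, is a 1,3-dipolar cycloaddition of a nitrile oxide to an alkene. Partner A is `[CH:9]#[N+:4][O-:1]`, which bears O1, N4 and C9, and partner B is `CS[C:8]1=[CH:7]C(=O)C=CC1=O`, which bears C7 and C8. In partner B, C7 carries a hydrogen and C8 carries the methylthio group, and each sits next to a carbonyl group of the ring. Two bonds form, C9-C7 and O1-C8, and a five-membered ring closes onto the six-membered ring.

The forecaster reasoned that C7 would be the more electrophilic and more open end of the double bond, but was probably mistaken on the first count, since the methylthio group on C8 makes C7 the more electron-rich end. It expected the carbon end of partner A to approach C7 closely first. The forecaster thought the methylthio group should give electrons to the double bond and stand in the way of the oxygen. It concluded that the oxygen end should lag at C8. The carbon-oxygen distance at the transition state should then be noticeably longer than the carbon-carbon distance.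

For the barrier, the forecaster reasoned that the electron-poor side of the double bond should make the addition easier than on a plain alkene. It argued that the methylthio group and the lost conjugation of the ring would push the other way. The forecaster inferred its figure for the barrier from the balance of these effects.

For the look of the transition state, the forecaster expected a strongly exothermic step because two pi bonds would give way to two new single bonds. It concluded that the transition state should be early, with the new bonds still long.

Now to the calculation, and to the geometry of the saddle point, which carries a single imaginary frequency of 424i cm-1. The carbon end of partner A comes in with C9-C7 measuring 2.11 Å at the transition state. The forecast of 2.15 Å for C9-C7 proved 0.04 Å too long, which counts as a hit. At the oxygen end, the optimised structure has O1-C8 measuring 2.53 Å. The forecast of 2.45 Å for O1-C8 proved 0.08 Å too short, which counts as a hit. In the finished ring, the same two bonds show C9-C7 measuring 1.51 Å at the product end of the path and O1-C8 measuring 1.44 Å.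

Distances alone leave open how far the bonding has come. Charges are IAO charges and bond orders are Wiberg bond orders in the IAO basis, at B3LYP-D3(BJ)/def2-SVP. The saddle point has a C9-C7 bond order of 0.33 at the transition state and an O1-C8 bond order of 0.14. Inside the two partners, the same structure has a C9-N4 bond order of 2.13, a C7-C8 bond order of 1.45 and an N4-O1 bond order of 1.42. C9-C7 stands at 34% of its change in bond order. O1-C8 stands at 15% of its change in bond order. The two forming bonds have made 24% of their change in bond order on average. The blind forecast that the transition state would be early holds: the saddle point is early.

Now the energy. Unless something else is named, an energy here is an electronic energy at ωB97M-V/def2-TZVP on geometries from B3LYP-D3(BJ)/def2-SVP in the gas phase and a barrier is counted from the separated molecules. The whole step comes with a -42.0 kcal/mol reaction energy in electronic energy between the separate, relaxed molecules of the two sides at ωB97M-V/def2-TZVP//B3LYP-D3(BJ)/def2-SVP in the gas phase.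

Bending the two molecules into their saddle-point shapes has a price. The electronic distortion energy of partner A at B3LYP-D3(BJ)/def2-SVP in the gas phase, 17.0 kcal/mol, is larger than that of partner B, 4.1 kcal/mol. Against that cost stands an electronic interaction energy of -17.5 kcal/mol between the two distorted partners at the transition state at B3LYP-D3(BJ)/def2-SVP in the gas phase. The 17.0 kcal/mol of electronic energy to distort partner A, the 4.1 kcal/mol of electronic energy to distort partner B and the electronic interaction energy of -17.5 kcal/mol between them add up to the barrier of 3.6 kcal/mol in electronic energy above the separated molecules at B3LYP-D3(BJ)/def2-SVP in the gas phase.

The height of the climb is the last question, and a chemist will want to see it from more than one method. Keeping the structures of the saddle point and of the minima on both sides as B3LYP-D3(BJ)/def2-SVP gave them, the barrier in electronic energy above the separated molecules in the gas phase is 3.6 kcal/mol at B3LYP-D3(BJ)/def2-SVP, 2.0 kcal/mol at B3LYP-D3(BJ)/6-31G(d), 8.3 kcal/mol at M06-2X/6-311+G(d,p), 7.8 kcal/mol at ωB97X-D/def2-SVP and 8.8 kcal/mol at ωB97M-V/def2-TZVP. The blind forecast of 13.0 kcal/mol for the barrier in electronic energy above the separated molecules at ωB97M-V/def2-TZVP//B3LYP-D3(BJ)/def2-SVP in the gas phase proved 4.2 kcal/mol too high.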